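What could a forecaster see here, and what could it not? It could see the drawn structures and the bonds that change; it could see no number of the calculation. The step as drawn is `C[N:4]([SiH3:6])[C:8](c1ccc(Cl)cc1)=[O:7]>>C/[N:4]=[C:8](\c1ccc(Cl)cc1)[O:7][SiH3:6]`. On the left, N4 bears the methyl group, the silyl group with Si6, and the carbon C8; C8 also bears O7 and the para-chlorophenyl ring. On the right, Si6 sits on O7 and N4 is double-bonded to C8. So Si6-O7 forms and Si6-N4 breaks, N4-C8 rises to a double bond, and C8-O7 drops to a single bond. The step drawn here, read from left to right, is a 1,3-shift of a silyl group from nitrogen to oxygen.

Three things have to be settled: how high the barrier is, how long the two silicon bonds are at the saddle point, and where on the way that point lies. From the structures one would expect a cyclic transition state, with silicon bonded at once to the departing nitrogen and the incoming oxygen. The forecaster reasoned that silicon should tolerate this extra bonding. It judged that the amide oxygen would already have a lone pair turned toward silicon. It thought the ring closure would be the main cost of the step. It argued that the stronger forming silicon-oxygen bond would offset part of that cost. The forecaster concluded that the barrier would be set by that balance. It pictured a bridging silicon held between nitrogen and oxygen. The two distances should be nearly alike. It assumed that the product would lie close to the amide in energy, so the transition state should sit roughly midway.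

Does the path pause anywhere between its two ends? The path runs in one stage. The optimised saddle point has a single imaginary frequency of 265i cm-1. Which bonds carry that motion? Si6-O7 makes up 53% of the stretching of the two forming and breaking bonds in the imaginary mode, and Si6-N4 makes up 47% of the stretching of the two forming and breaking bonds in the imaginary mode.

How high, then, is that saddle point? Unless something else is named, an energy here is an electronic energy at B3LYP-D3(BJ)/def2-TZVP on geometries from B3LYP-D3(BJ)/def2-SVP in the gas phase, and a barrier is counted from the reactant at its lowest located minimum. The two ends come first: the calculation places between them a reaction energy in electronic energy between the separate, relaxed molecules of the two sides at B3LYP-D3(BJ)/def2-TZVP//B3LYP-D3(BJ)/def2-SVP in the gas phase that comes to 3.1 kcal/mol. The step then has a barrier of 11.1 kcal/mol in electronic energy above the reactant at its lowest located minimum at B3LYP-D3(BJ)/def2-TZVP//B3LYP-D3(BJ)/def2-SVP in the gas phase. The blind forecast of 23.0 kcal/mol for the barrier in electronic energy above the reactant at its lowest located minimum at B3LYP-D3(BJ)/def2-TZVP//B3LYP-D3(BJ)/def2-SVP in the gas phase lies 11.9 kcal/mol over the calculated value.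

Next comes the geometry around silicon, bond by bond. For the breaking bond, the optimised structures have an Si6-N4 distance of 1.80 Å at the reactant end of the path and an Si6-N4 distance of 2.01 Å at the transition state. The forecast of 2.10 Å for Si6-N4 is 0.09 Å longer than the calculated value and counts as a hit. For the forming bond, they have an Si6-O7 distance of 1.72 Å at the product end of the path and an Si6-O7 distance of 1.92 Å at the transition state. The forecast of 2.00 Å for Si6-O7 is 0.08 Å longer than the calculated value and counts as a hit.

Distances are one measure, and bonding is another. Bond orders are Wiberg bond orders in the IAO basis and charges are IAO charges, at B3LYP-D3(BJ)/def2-SVP. The calculation finds a bond order of 0.46 for Si6-O7 at the transition state beside a bond order of 0.47 for Si6-N4. Across the nitrogen, carbon and oxygen the structure has a bond order of 1.52 for N4-C8 and a bond order of 1.26 for C8-O7.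

What of the charges on the three atoms around the moving group? Silicon carries 0.75 e on Si6 at the reactant end of the path and 0.78 e on Si6 at the transition state. For nitrogen the pair is -0.43 e on N4 at the reactant end of the path and -0.35 e on N4 at the transition state. For oxygen it is -0.48 e on O7 at the reactant end of the path and -0.54 e on O7 at the transition state.

One question remains: where on the way does the saddle point stand? Si6-O7 has covered 60% of the way to its product bond order, and Si6-N4 has covered 46% of the way to its product bond order. On average the two forming and breaking bonds stand at 53% of their change in bond order. The blind forecast that the transition state would be central holds: the transition state is central.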